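`O=[N+]([O-])c1cccc([N:1]=[N+:6]=[N-:5])c1.C[C:7]#[CH:8]>>C[c:7]1[n:1](-c2cccc([N+](=O)[O-])c2)[n:6][n:5][cH:8]1`

`CC(C)[N:1]=[N+:6]=[N-:5].C[C:7]#[CH:8]>>CC(C)[n:1]1[n:6][n:5][cH:8][c:7]1C`

Each of the two reactions drawn here, read from left to right, is a 1,3-dipolar cycloaddition of an azide to an alkyne.

Common to both: the alkyne partner is propyne, with C7 carrying the methyl group and C8 the terminal hydrogen. The azide unit is the chain N1, N6, N5, where N1 is the end bearing the substituent and N5 is the free end. Two bonds form in each reaction: N1-C7 and N5-C8. No bond breaks. C7-C8 starts as the alkyne triple bond and ends as a ring bond, with C7 still holding its methyl group and C8 its hydrogen. N1-N6 and N6-N5 start as links of the azide chain and also end as ring bonds.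

The one change is the group on N1, an atom that takes on a new bond. In the 3-nitrophenyl member, N1 is bonded to a carbon of a benzene ring, and the nitro group stands on the ring carbon meta to that one, two ring bonds away from it. In the isopropyl member, N1 is bonded to the central carbon of the isopropyl group, which also carries two methyl groups and a hydrogen.

The products are triazoles, each with a five-membered ring running N1, N6, N5, C8, C7, and the methyl group on C7 right next to N1. The 3-nitrophenyl member ends with the 3-nitrophenyl group on N1, the isopropyl member with the isopropyl group there.

No structure is optimised anew in the solvent model: the geometries are the gas-phase ones; the zero of both barriers is the separated molecules; a gap is called only where it is larger than 1.0 kcal/mol; all barriers here are electronic energies from one level, B3LYP-D3(BJ)/def2-SVP.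

In the gas phase, the 3-nitrophenyl member has a barrier of 13.2 kcal/mol and the isopropyl member one of 14.8 kcal/mol: the two lie 1.6 kcal/mol apart, and the 3-nitrophenyl member has the lower barrier.

In a conductor-like polarizable continuum model of acetonitrile the barrier is 15.5 kcal/mol for the 3-nitrophenyl member and 16.4 kcal/mol for the isopropyl member, a gap of 0.9 kcal/mol: too close to call.

From the gas phase to the conductor-like model of acetonitrile the 3-nitrophenyl member's barrier moves by +2.3 kcal/mol and the isopropyl member's by +1.6 kcal/mol; taken as the isopropyl member's barrier less the 3-nitrophenyl member's, the gap is +1.6 kcal/mol in the gas phase and +0.9 kcal/mol in the conductor-like model of acetonitrile, a move of 0.7 kcal/mol.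

Taking the counted pairs of the class together, 420 pairs of 327 reactions, the same change of medium moves a barrier by 2.0 kcal/mol in the median and a pair's gap by 0.3 kcal/mol, sizes without sign; eight of ten gaps move by 0.8 kcal/mol or less; counted over the 226 pairs whose gap is called in the gas phase: the same order in the conductor-like model of acetonitrile in 185, the other order in none, too close to call in 41; this pair is one of those counted.

Where a further pair of the class comes in, take the gap in the gas phase as the estimate of the gap in the conductor-like model of acetonitrile, usually to within 0.8 kcal/mol; a barrier by itself moves by 2.0 kcal/mol in the median, at least twice as far as a gap (0.3 kcal/mol); what is counted is how the change of medium carries through a pair, not the error of the continuum model.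

This pair's gap moves by 0.7 kcal/mol, within the 0.8 kcal/mol that eight of ten keep; the order of the two is called in the gas phase and too close to call in the conductor-like model of acetonitrile.

How often such an estimate holds was counted on some computed cases of the class; for further cases it may hold less often.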